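`N#C[C:3]#[N+:2][O-:1].CC[C:5]#[C:8]C(=O)OC`

In which ring of atoms do the bonds of this step change, and what does each side of the step hold? The ring is made of O1, N2, C3, C8 and C5, five atoms whose labels stand in the reaction as drawn: `N#C[C:3]#[N+:2][O-:1].CC[C:5]#[C:8]C(=O)OC>>CC[c:5]1[o:1][n:2][c:3](C#N)[c:8]1C(=O)OC`. As drawn, from left to right, this step is a 1,3-dipolar cycloaddition of a nitrile oxide to an alkyne. The left side holds two molecules. The nitrile oxide `N#C[C:3]#[N+:2][O-:1]` has C3 triple-bonded to N2, a formal positive charge on N2 and a formal negative charge on O1, and C3 bears the cyano group. The alkyne `CC[C:5]#[C:8]C(=O)OC` has its triple bond between C5 and C8, with an ethyl group on C5 and a methyl ester group on C8. O1 and N2 bear no substituent. The right side holds one molecule, `CC[c:5]1[o:1][n:2][c:3](C#N)[c:8]1C(=O)OC`, a ring of five atoms with no formal charge on any atom. Two bonds form: C3-C8 joins the carbon of the nitrile oxide to the ester-bearing carbon of the alkyne, and O1-C5 joins the oxygen of the nitrile oxide to the ethyl-bearing carbon. No bond breaks as drawn. The triple bond C3-N2 drops to a double bond, and the triple bond C8-C5 drops to a double bond. The class is one in which two molecules become one; the level is B3LYP-D3(BJ)/def2-SVP in the gas phase, for geometries and harmonic frequencies too; the two reaction energies told here are taken between the separate, relaxed molecules of the two sides, as the product side's energy less the reactant side's; free energies are for ideal gases at 298.15 K, each species at 1 atm. This step has an electronic reaction energy of -85.6 kcal/mol; in free energy it stands at -68.6 kcal/mol: a correction of +17.0 kcal/mol. +14.6 kcal/mol is the entropy term by itself: two freely moving molecules have become one, which trades translation and rotation for vibration; zero-point energy and thermal enthalpy make up the other +2.4 kcal/mol of the correction. Whatever the class, over 22,021 computed steps in which two molecules become one, the largest with 28 non-hydrogen atoms, the correction has a median of +18.1 kcal/mol, and four in five lie between +16.1 kcal/mol and +19.7 kcal/mol; for a similar step of a class not counted here: add 18.1 kcal/mol to its electronic reaction energy; margin 2.0 kcal/mol. That count is mostly of cycloadditions, though, and a whole class of any kind can lie outside its margin, often at about 15 kcal/mol. Counting this class alone, 231 steps give a median correction of +18.6 kcal/mol, four in five between +17.1 kcal/mol and +20.4 kcal/mol; this step's own correction lies under that range. On a further step of the class the estimate of the reaction energy in free energy is its electronic reaction energy plus 18.6 kcal/mol, give or take 1.8 kcal/mol, that range's farthest reach from its median; the two margins come from how far the corrections scatter; the error of the level itself is in neither. This step by the coarser rule: -67.5 kcal/mol, against -68.6 kcal/mol from the calculation, a gap of 1.1 kcal/mol, inside that rule's margin of 2.0 kcal/mol. With the class's median instead, -85.6 kcal/mol plus 18.6 kcal/mol makes -67.0 kcal/mol, 1.6 kcal/mol away from the computed -68.6 kcal/mol, inside the class's margin of 1.8 kcal/mol; of the two the rule by the count of molecules lands nearer; since the class's margin is the longer side of the class's range, a step beyond the end nearer the median can still lie inside that margin.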